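The ring in which the bonds change has six atoms, and it can be traced on the reaction as drawn: `N#CC/[CH:4]=[CH:2]/[O:9][CH2:7][C:1]#[CH:5]>>N#CC[C@@H:4]([CH:5]=[C:1]=[CH2:7])[CH:2]=[O:9]`. As drawn, from left to right, this step is a propargyl Claisen-type [3,3]-sigmatropic rearrangement to an allene. Starting at C4, the ring runs through C2, O9, C7 and C1 to C5, and it closes through the one new bond, C4-C5. On the left, C4 carries a methylene group bearing the cyano group and is joined to C2 by a double bond. C2 is bonded to O9, O9 to the propargylic methylene carbon C7, and C7 to the alkyne carbon C1, whose triple bond runs to the terminal carbon C5.

Reading across to the right, C4-C5 forms and O9-C7 breaks. C2-O9 rises to a double bond, giving an aldehyde group. C4-C2 drops to a single bond. C7-C1 rises to a double bond, and C1-C5 goes from a triple to a double bond, which leaves the allene C5, C1, C7 attached to C4.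

How high is the saddle point between these two structures? Is that height a single number, or does it shift with the kind of energy quoted? In which direction does each shift go, and how far?

Throughout this discussion, energies are given in electronic energy at ωB97M-V/def2-TZVP//B3LYP-D3(BJ)/def2-SVP in the gas phase, unless something else is named, and a barrier is counted from the reactant at its lowest located minimum. On that footing, the calculation finds a 31.9 kcal/mol barrier in electronic energy above the reactant at its lowest located minimum at ωB97M-V/def2-TZVP//B3LYP-D3(BJ)/def2-SVP in the gas phase.

The zero-point energy comes in next, and the step then shows a 29.8 kcal/mol barrier in electronic energy with zero-point energy above the reactant at its lowest located minimum at ωB97M-V/def2-TZVP//B3LYP-D3(BJ)/def2-SVP in the gas phase.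

The enthalpy of activation is the enthalpy of the transition state minus that of the reactant, so it includes the zero-point and thermal energies of both. For this quantity, the computed value is a 29.5 kcal/mol barrier in enthalpy above the reactant at its lowest located minimum at ωB97M-V/def2-TZVP//B3LYP-D3(BJ)/def2-SVP in the gas phase.

Free energy is the next kind, and here the step has a 30.7 kcal/mol barrier in free energy (harmonic, 1 atm) above the reactant at its lowest located minimum at ωB97M-V/def2-TZVP//B3LYP-D3(BJ)/def2-SVP in the gas phase. With the low modes treated after Grimme, the step has a 30.4 kcal/mol barrier in free energy (low modes after Grimme, 1 atm) above the reactant at its lowest located minimum at ωB97M-V/def2-TZVP//B3LYP-D3(BJ)/def2-SVP in the gas phase.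

The standard state remains to be examined. The harmonic treatment then yields a 30.7 kcal/mol barrier in free energy (harmonic, 1 M) above the reactant at its lowest located minimum at ωB97M-V/def2-TZVP//B3LYP-D3(BJ)/def2-SVP in the gas phase. The treatment of low modes yields a 30.4 kcal/mol barrier in free energy (low modes after Grimme, 1 M) above the reactant at its lowest located minimum at ωB97M-V/def2-TZVP//B3LYP-D3(BJ)/def2-SVP in the gas phase.

The path ends with a -23.0 kcal/mol reaction energy in electronic energy between the minima at the two ends of the path at B3LYP-D3(BJ)/def2-SVP in the gas phase. It also ends with a -21.8 kcal/mol reaction energy in electronic energy between the minima at the two ends of the path at ωB97M-V/def2-TZVP//B3LYP-D3(BJ)/def2-SVP in the gas phase.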